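What sits on the reacting atoms? In `COC(=O)[N:8]=[N+:9]=[N-:7].C/[CH:4]=[CH:1]/CO>>COC(=O)[N:8]1[N:9]=[N:7][C@@H:4](C)[C@@H:1]1CO`, N8 carries the ester group, C1 a hydroxymethyl group and C4 a methyl group. What has to change? Two new bonds must form, N8-C1 and N7-C4. C1-C4 drops to a single bond, and N8-N9 drops to a single bond as well. The drawn product `COC(=O)N1N=N[C@@H](C)[C@@H]1CO` holds a ring of five atoms. As drawn, from left to right, this step is a 1,3-dipolar cycloaddition of an azide to an alkene.

What could one say of the barrier from this alone? The forecaster reasoned that the azide and the alkene were electronically unmatched. The forecaster argued that the ester on N8 would narrow the frontier gap somewhat. A weak contact from the hydroxymethyl group to the azide nitrogens was expected to trim the barrier a little. For the overall energy, the forecaster reasoned that one carbon-carbon pi bond and one nitrogen-nitrogen pi bond would give way to two new sigma bonds. The forecaster expected the azide to lose its own stabilisation, and it expected the trans placement of the methyl and hydroxymethyl groups to help.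

Before any height can be named, the count must be fixed. Energies are given in electronic energy at ωB97M-V/def2-TZVP//B3LYP-D3(BJ)/def2-SVP in the gas phase and a barrier is counted from the separated molecules, unless something else is named. How high, then, is the saddle point? The calculation gives a barrier of 16.9 kcal/mol at ωB97M-V/def2-TZVP//B3LYP-D3(BJ)/def2-SVP in the gas phase, in electronic energy, above the separated molecules. As to that height, the blind forecast of 25.0 kcal/mol for the barrier in electronic energy above the separated molecules at ωB97M-V/def2-TZVP//B3LYP-D3(BJ)/def2-SVP in the gas phase came out 8.1 kcal/mol too high.

Is that the only number worth quoting? Counting the zero-point energy brings a barrier of 18.1 kcal/mol at ωB97M-V/def2-TZVP//B3LYP-D3(BJ)/def2-SVP in the gas phase, in electronic energy with zero-point energy, above the separated molecules. Enthalpy comes next, with a barrier of 17.4 kcal/mol at ωB97M-V/def2-TZVP//B3LYP-D3(BJ)/def2-SVP in the gas phase, in enthalpy, above the separated molecules. And free energy? Its harmonic treatment yields a barrier of 30.9 kcal/mol at ωB97M-V/def2-TZVP//B3LYP-D3(BJ)/def2-SVP in the gas phase, in free energy (harmonic, 1 atm), above the separated molecules. What do the low modes do? Treated after Grimme, they bring a barrier of 31.6 kcal/mol at ωB97M-V/def2-TZVP//B3LYP-D3(BJ)/def2-SVP in the gas phase, in free energy (low modes after Grimme, 1 atm), above the separated molecules.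

One choice remains open. The standard state is the agreed concentration or pressure at which each species is counted, and for a dissolved species it is a fixed concentration. With that state changed, the harmonic treatment comes to a barrier of 29.0 kcal/mol at ωB97M-V/def2-TZVP//B3LYP-D3(BJ)/def2-SVP in the gas phase, in free energy (harmonic, 1 M), above the separated molecules. The low modes after Grimme then bring a barrier of 29.7 kcal/mol at ωB97M-V/def2-TZVP//B3LYP-D3(BJ)/def2-SVP in the gas phase, in free energy (low modes after Grimme, 1 M), above the separated molecules.

Where does the step lead? The path ends with a -29.5 kcal/mol reaction energy at ωB97M-V/def2-TZVP//B3LYP-D3(BJ)/def2-SVP in the gas phase, in electronic energy, between the minima at the two ends of the path. The same ends carry a -24.1 kcal/mol reaction energy at B3LYP-D3(BJ)/def2-SVP in the gas phase, in electronic energy, between the minima at the two ends of the path. The two sides show a -36.6 kcal/mol reaction energy at ωB97M-V/def2-TZVP//B3LYP-D3(BJ)/def2-SVP in the gas phase, in electronic energy, between the separate, relaxed molecules of the two sides. The blind forecast of -21.0 kcal/mol for the reaction energy in electronic energy between the separate, relaxed molecules of the two sides at ωB97M-V/def2-TZVP//B3LYP-D3(BJ)/def2-SVP in the gas phase came out 15.6 kcal/mol too high.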